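Start with the groups on and next to the reacting atoms, as you can read them off the reaction: `O=C(C(F)(F)F)[C@:5]1(C(F)(F)F)[CH2:6][C:2](=O)[O:9]1>>O=[C:2]=[CH2:6].O=C(C(F)(F)F)[C:5](C(F)(F)F)=[O:9]`. As drawn, from left to right, this step is a [2+2] cycloreversion of a beta-lactone to a ketene and a carbonyl compound.

Which atoms make up the ring of the reactant? You count four in a four-membered ring: C5, C6, C2 and O9, joined in that sequence, with a bond from O9 back to C5. What does each of them carry? C2 is the carbonyl carbon of the lactone: it bears a doubly bonded oxygen outside the ring and is bonded to C6 and O9. C6 is a methylene carbon with two hydrogens and no other substituent. C5 is a quaternary stereocentre: beside C6 and O9 it bears a trifluoromethyl group and a trifluoroacetyl group. All six fluorines therefore stand on that side of the ring, three in the group on C5 and three on the far end of the acyl group.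

Now, what has to change? Two ring bonds that share no atom are lost: C6-C5 breaks and O9-C2 breaks. The two remaining ring bonds stay: C6-C2 rises to a double bond, and C5-O9 rises to a double bond.

What comes out? You get two molecules. One is the ketene `[CH2:6]=[C:2]=O`, where C2 bears its oxygen and a new double bond to the methylene carbon C6. The other is `O=C([C:5](=[O:9])C(F)(F)F)C(F)(F)F`, where C5 is a carbonyl carbon with O9 as its oxygen, and it keeps its trifluoromethyl and trifluoroacetyl groups.

On geometries from B3LYP-D3(BJ)/def2-SVP throughout: electronic energies in the gas phase, with barriers from the reactant at its lowest located minimum. -4.3 kcal/mol: by so much this step's barrier moves from B3LYP-D3(BJ)/def2-SVP, 52.6 kcal/mol, to B3LYP-D3(BJ)/def2-TZVP, 48.3 kcal/mol. Eight of ten of the 164 steps of its class computed alike show a move between -3.6 kcal/mol and -2.3 kcal/mol, with a median of -2.8 kcal/mol: this step lies under the lower end of that span. The barrier at B3LYP-D3(BJ)/def2-SVP with the class's median added came within 0.8 kcal/mol of the barrier at B3LYP-D3(BJ)/def2-TZVP in eight of ten or more of these steps: allow for as much on a next step of the class. For this step the sum did not come within the allowance: 49.8 kcal/mol, 1.5 kcal/mol from its barrier at B3LYP-D3(BJ)/def2-TZVP; taken as it is, the barrier at B3LYP-D3(BJ)/def2-SVP misses that at B3LYP-D3(BJ)/def2-TZVP by 4.3 kcal/mol; this step is one of the 164 steps counted.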